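I start with what is drawn. The reactant `c1cncc([C@@H:7]2[CH:9]=[CH:4][CH:6]=[CH:1]2)c1` is a five-membered carbon ring. C7 is its one saturated carbon. C7 carries H7 and a pyridyl group. Next to C7 on one side stands C9, on the other C1. In the product `c1cncc([C:7]2=[CH:9][CH:4]=[CH:6][CH2:1]2)c1` the former H7 sits on C1, and C7 is part of the diene. I commit to the bookkeeping. H7-C7 breaks. H7-C1 forms. C7-C9 rises to a double bond. C9-C4 drops to a single bond. C4-C6 rises to a double bond. C6-C1 drops to a single bond.

How high is the climb? The forecaster reasoned that the small ring keeps the two ends of the shift close, so that reaching the bridging arrangement should cost less than in an open chain. It thought that the pyridyl group on C7 would spread out the character that develops there. It expected a barrier somewhat under that of the unsubstituted ring. For the reaction energy, the forecaster argued that the product should profit from joining the pyridyl pi system with the diene. It expected the shift to release energy.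

Now I need an energy, and a convention for it: the level is ωB97M-V/def2-TZVP//B3LYP-D3(BJ)/def2-SVP in the gas phase and the energies are given in electronic energy, unless something else is named; a barrier is counted from the reactant at its lowest located minimum. For the hydrogen shift the calculation finds a 24.6 kcal/mol barrier in electronic energy above the reactant at its lowest located minimum at ωB97M-V/def2-TZVP//B3LYP-D3(BJ)/def2-SVP in the gas phase. The blind forecast of 24.5 kcal/mol for the barrier in electronic energy above the reactant at its lowest located minimum at ωB97M-V/def2-TZVP//B3LYP-D3(BJ)/def2-SVP in the gas phase came out 0.1 kcal/mol too low, which counts as a hit. Across the step I get a -4.7 kcal/mol reaction energy in electronic energy between the separate, relaxed molecules of the two sides at ωB97M-V/def2-TZVP//B3LYP-D3(BJ)/def2-SVP in the gas phase. On that side of the ledger, the blind forecast of -3.5 kcal/mol for the reaction energy in electronic energy between the separate, relaxed molecules of the two sides at ωB97M-V/def2-TZVP//B3LYP-D3(BJ)/def2-SVP in the gas phase came out 1.2 kcal/mol too high, which counts as a hit.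

That was one number for one saddle point. I keep the geometries and change the level: on the geometries optimised at B3LYP-D3(BJ)/def2-SVP, the saddle point's and those of the minima on both sides, the barrier in electronic energy above the reactant at its lowest located minimum in the gas phase comes to 23.5 kcal/mol at B3LYP-D3(BJ)/def2-SVP, 25.3 kcal/mol at B3LYP/6-31G(d), 24.8 kcal/mol at B3LYP-D3(BJ)/def2-TZVP, 20.9 kcal/mol at PBE0-D3(BJ)/def2-SVP and 24.6 kcal/mol at ωB97M-V/def2-TZVP. I go through the shifts one at a time. In electronic energy in the gas phase, the change from B3LYP-D3(BJ)/def2-SVP to B3LYP/6-31G(d)//B3LYP-D3(BJ)/def2-SVP raises the barrier, counted from the reactant at its lowest located minimum, by 1.8 kcal/mol. In electronic energy in the gas phase, the change from B3LYP-D3(BJ)/def2-SVP to B3LYP-D3(BJ)/def2-TZVP//B3LYP-D3(BJ)/def2-SVP raises the barrier, counted from the reactant at its lowest located minimum, by 1.3 kcal/mol. In electronic energy in the gas phase, the change from B3LYP-D3(BJ)/def2-SVP to PBE0-D3(BJ)/def2-SVP//B3LYP-D3(BJ)/def2-SVP lowers the barrier, counted from the reactant at its lowest located minimum, by 2.6 kcal/mol.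

The medium comes at the end. Going from the gas phase to a conductor-like polarizable continuum model of toluene at B3LYP-D3(BJ)/def2-SVP, in electronic energy, moves the barrier, counted from the reactant at its lowest located minimum, by 0.5 kcal/mol, which counts as about the same. Going from the gas phase to the SMD (solvation model based on density) continuum model of toluene at B3LYP-D3(BJ)/def2-SVP, in electronic energy, moves the barrier, counted from the reactant at its lowest located minimum, by 0.8 kcal/mol, which counts as about the same. Going from the gas phase to a conductor-like polarizable continuum model of acetonitrile at B3LYP-D3(BJ)/def2-SVP, in electronic energy, moves the barrier, counted from the reactant at its lowest located minimum, by 0.9 kcal/mol, which counts as about the same. Going from the gas phase to the SMD (solvation model based on density) continuum model of acetonitrile at B3LYP-D3(BJ)/def2-SVP, in electronic energy, lowers the barrier, counted from the reactant at its lowest located minimum, by 1.6 kcal/mol.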